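Read from the structure as drawn, `C/[C:4](O)=[N:5]/[C:1](O)=[CH:2]/N` is an open chain of four reacting atoms, C2, C1, N5 and C4, in that sequence. C4 carries a methyl group and a hydroxyl group and is drawn with a double bond to N5. C1 carries a second hydroxyl group, is singly bonded to N5, and is drawn with a double bond to C2. C2 bears one hydrogen and an amino group. Every carbon among the reacting atoms thus has a heteroatom substituent directly on it.

In the product `C[C@:4]1(O)[N:5]=[C:1](O)[C@H:2]1N` the two chain ends are joined. C4-C2 forms, so a four-membered ring closes. C1-C2 drops to a single bond, C1-N5 rises to a double bond, and C4-N5 drops to a single bond. C4 and C2 become stereocentres in the same step, each keeping the substituents it had in the chain.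

At the saddle point the reacting atoms form a ring of four atoms. The saddle point and the minima on both sides of it were optimised at B3LYP-D3(BJ)/def2-SVP; each further level enters as a single point on those structures.

What remains open is a matter of energy. How high is the barrier to this closure, and what does the cyclic product cost against the open chain? How much does either number move when the level is changed while the structures stay as they are?

A convention comes before any value: the level is B3LYP-D3(BJ)/def2-SVP in the gas phase and the energies are given in electronic energy, unless something else is named; a barrier is counted from the minimum at the reactant end of the path. With the geometry's own level, the closure has a 44.0 kcal/mol barrier in electronic energy above the minimum at the reactant end of the path at B3LYP-D3(BJ)/def2-SVP in the gas phase. The accompanying thermochemistry is a reaction energy of 11.4 kcal/mol in electronic energy between the minima at the two ends of the path at B3LYP-D3(BJ)/def2-SVP in the gas phase.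

The next level to take up keeps the basis set. Here the computed values are a 44.4 kcal/mol barrier in electronic energy above the minimum at the reactant end of the path at B3LYP/def2-SVP//B3LYP-D3(BJ)/def2-SVP in the gas phase and a reaction energy of 12.1 kcal/mol in electronic energy between the minima at the two ends of the path at B3LYP/def2-SVP//B3LYP-D3(BJ)/def2-SVP in the gas phase. As for the shift, set against B3LYP-D3(BJ)/def2-SVP, B3LYP/def2-SVP//B3LYP-D3(BJ)/def2-SVP moves the barrier, counted from the minimum at the reactant end of the path, by 0.4 kcal/mol, which counts as about the same, both in electronic energy in the gas phase.

The remaining level differs in both parts of its name. For it the calculation finds a 44.3 kcal/mol barrier in electronic energy above the minimum at the reactant end of the path at M06-2X/def2-TZVP//B3LYP-D3(BJ)/def2-SVP in the gas phase, together with a reaction energy of 8.0 kcal/mol in electronic energy between the minima at the two ends of the path at M06-2X/def2-TZVP//B3LYP-D3(BJ)/def2-SVP in the gas phase. For this one saddle point, set against B3LYP-D3(BJ)/def2-SVP, M06-2X/def2-TZVP//B3LYP-D3(BJ)/def2-SVP moves the barrier, counted from the minimum at the reactant end of the path, by 0.3 kcal/mol, which counts as about the same, both in electronic energy in the gas phase.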